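Two bonds have to be made and one broken in `C[C:2]#[C:8]C.C1CCC([S:3][OH:4])C1>>C/[CH:2]=[C:8](\C)[S@:3](C1CCCC1)=[O:4]`: C2-H4 and C8-S3 form, and O4-H4 breaks. As drawn, from left to right, this step is a syn addition of a sulfenic acid to an alkyne over five centres, giving the vinyl sulfoxide. The alkyne is a four-carbon chain with the triple bond between C2 and C8, and each of these two carbons bears one methyl group. The sulfenic acid has a cyclopentane ring, joined through one ring carbon to S3; S3 has O4 as its other neighbour, and O4 carries H4. H4 passes from O4 to C2, and S3 attaches to C8, at the other end of the triple bond. In the product C2-C8 is a double bond, with H4 new on C2 and S3 new on C8, and the two methyl groups are drawn cis across it. S3 now has three neighbours: it is doubly bonded to O4, singly bonded to C8 and still carries the cyclopentyl group, with a defined configuration at sulfur as drawn. On geometries from B3LYP-D3(BJ)/def2-SVP throughout: electronic energies in the gas phase, with barriers from the separated molecules. At B3LYP/def2-SVP this step's barrier is 17.7 kcal/mol, at B3LYP-D3(BJ)/def2-SVP 10.6 kcal/mol: a move by -7.1 kcal/mol. Computed alike, 338 steps of its class show a median move of -6.4 kcal/mol; the middle eight tenths reach from -9.1 kcal/mol to -5.1 kcal/mol: this step lies inside that span. Take what B3LYP/def2-SVP gives for the barrier of a next step computed alike, add the class's median, and the result estimates the B3LYP-D3(BJ)/def2-SVP barrier within an allowance of 2.7 kcal/mol: it held in eight of ten or more of these steps. If nothing is added, this step's barrier at B3LYP/def2-SVP is 7.1 kcal/mol off the one at B3LYP-D3(BJ)/def2-SVP; once the median is added the distance is 0.7 kcal/mol (the sum: 11.3 kcal/mol): within the allowance. This step is one of the 338 steps counted.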